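The starting molecule is `C[C:3]1([CH3:8])C[C@@H:1]1[CH3:9]`, a ring of three carbons. C3 carries two methyl groups, and C8 is one of them. Its ring neighbour C1 carries one methyl group, C9, and one hydrogen. The third ring atom is a plain methylene. Two hydrogens on the methyl carbons matter here: H8 on C8 and H9 on C9.

Which bonds change? Two paths leave this molecule, and C1-C3 breaks on both. Path 1 is `C[C:3]1([CH3:8])C[C@@H:1]1[CH3:9]>>C[C:3](C[CH2:1][CH3:9])=[CH2:8]`. Here C8-H8 breaks and C9-H8 forms, while C9-H9 breaks and C1-H9 forms. C3-C8 rises to a double bond, and the product is `C=C(C)CCC`. Path 2 is `C[C:3]1([CH3:8])C[C@@H:1]1[CH3:9]>>C[C:3](C[CH:1]=[CH2:9])=[CH2:8].[H][H]`. Here C8-H8 and C9-H9 break, and H9-H8 forms. C3-C8 and C9-C1 each rise to a double bond, which gives `C=CCC(=C)C` and `[H][H]`. On both paths the reacting atoms form a ring of six atoms at the transition state.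

What would one expect from the structures alone? The forecaster reasoned that path 1 would have to break and remake two carbon-hydrogen bonds at carbon in one event. It mistakenly reasoned that the two hydrogens would travel in opposite directions between carbon centres, when in fact they move as a relay, H8 from C8 to C9 and H9 from C9 to C1. On path 2 the two hydrogens should move toward one another and leave as dihydrogen. The forecaster expected that opening the ring in the same step should lower that barrier further. The forecaster expected that path 2 would have the lower barrier. It also guessed a size for the gap between the two barriers.

The level is ωB97M-V/def2-TZVP//B3LYP-D3(BJ)/def2-SVP in the gas phase and the energies are given in electronic energy, unless something else is named; a barrier is counted from the minimum at the reactant end of the path. On the two barriers, the blind forecast that path 2 would have the lower barrier holds: the barrier in electronic energy above the minimum at the reactant end of the path at ωB97M-V/def2-TZVP//B3LYP-D3(BJ)/def2-SVP in the gas phase on path 1, 96.7 kcal/mol, is higher than that on path 2, 74.7 kcal/mol. The blind forecast of 12.0 kcal/mol for the gap by which path 2 would lie below the other, both barriers taken in electronic energy above the minimum at the reactant end of the path at ωB97M-V/def2-TZVP//B3LYP-D3(BJ)/def2-SVP in the gas phase, came out 10.0 kcal/mol too small.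

The barrier in electronic energy above the minimum at the reactant end of the path at ωB97M-V/def2-TZVP//B3LYP-D3(BJ)/def2-SVP in the gas phase of path 2 lies 22.0 kcal/mol below that of path 1, and path 2 is favoured over path 1, of the paths computed.

The two ends of each path are the next question. The reaction energy in electronic energy between the minima at the two ends of the path at ωB97M-V/def2-TZVP//B3LYP-D3(BJ)/def2-SVP in the gas phase on path 1, -4.2 kcal/mol, is lower than that on path 2, 34.3 kcal/mol.

What do the transition states look like? By bond order is meant the Wiberg bond order in the IAO basis, at B3LYP-D3(BJ)/def2-SVP. On path 1 the hydrogen H9 is in transit from C9 to C1: C9-H9 has made 61% of its change in bond order at the transition state of path 1, and C1-H9 has made 55% of its change in bond order. The other hydrogen, H8, is in transit from C8 to C9: C8-H8 has made 15% of its change in bond order, and C9-H8 has made 14% of its change in bond order. C8-H8 and C9-H8 are about equally far along at the transition state of path 1. In the ring, C1-C3 has made 63% of its change in bond order at the transition state of path 1. At the transition state of path 1, C8-H8 is less advanced than C1-C3. The several forming and breaking bonds have made 42% of their change in bond order on average at the transition state of path 1, and the transition state of path 1 is central.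

Path 2 meets the same question. Between the two hydrogens, H9-H8 has made 52% of its change in bond order at the transition state of path 2. For the three bonds that break, C9-H9 has made 62% of its change in bond order, C1-C3 has made 66% of its change in bond order, and C8-H8 has made 61% of its change in bond order. C9-H9, C1-C3 and C8-H8 are about equally far along at the transition state of path 2. The four forming and breaking bonds have made 60% of their change in bond order on average at the transition state of path 2, and the transition state of path 2 is late.

How evenly do the bonds move on each path? Set side by side, the synchronicity at the transition state of path 2, 0.95, is larger than that at the transition state of path 1, 0.67.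

One last question is how the two barriers look at the level of the geometries. Path 1 has a barrier on path 1 of 89.3 kcal/mol in electronic energy above the minimum at the reactant end of the path at B3LYP-D3(BJ)/def2-SVP in the gas phase. Path 2 has a barrier on path 2 of 66.3 kcal/mol in electronic energy above the minimum at the reactant end of the path at B3LYP-D3(BJ)/def2-SVP in the gas phase.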